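At the reactant end of the path, before any bond has started to change, there is one neutral molecule in which boron is attached to carbon. The reaction as drawn is `CO[B:5](OC)[CH2:9][C:6](C)=[O:8]>>CO[B:5](OC)[O:8][C:6](C)=[CH2:9]`. The step drawn here, read from left to right, is a 1,3-shift of boron from carbon to oxygen in an alpha-boryl ketone.

In the reactant, B5 carries three groups: two methoxy groups, each joined through its oxygen, and the methylene carbon C9. C9 bears two hydrogens and links B5 to the carbonyl carbon C6. C6 carries a methyl group as its third substituent, and its double bond goes to O8, which is bonded to no other atom. The reacting atoms thus form an open chain, B5, C9, C6, O8, with boron at one end and oxygen at the other.

Read atom by atom, the product `[CH2:9]=[C:6](C)[O:8][B:5](OC)OC` has the same two methoxy groups on B5, and the third partner of B5 is now O8. O8 bridges B5 and C6. C6 still bears the methyl group and is doubly bonded to C9, which is now a terminal methylene group. Boron in the product is thus bonded to three oxygen atoms, where the reactant has two oxygens and a carbon. Of those three boron-oxygen bonds, one is new.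

Four bonds take part in the step. B5-O8 forms. B5-C9 breaks. C9-C6 rises to a double bond, and C6-O8 drops to a single bond. All four changes fall in the same step. The link between C9 and C6 is present at both ends of the path, as is the link between C6 and O8; what differs between the two ends is their drawn order. The two boron-carbon and boron-oxygen bonds on the list are the ones that appear at one end of the path alone. The groups on the reacting atoms are the same at both ends: two methoxy groups on B5, a methyl group on C6 and two hydrogens on C9.

Counted from the minimum at the reactant end of the path, the energies are electronic, at B3LYP-D3(BJ)/def2-SVP in the gas phase; how far a bond has come is measured by the share made of its change in Wiberg bond order from end to end of the path. This step's barrier is 29.2 kcal/mol and its reaction energy -10.7 kcal/mol. At the saddle point B5-O8 measures 1.59 Å (bond order 0.64) and B5-C9 measures 1.88 Å (bond order 0.51). The 32 steps of its class, computed alike, have a median of 52% for how far the two forming and breaking bonds have come at the saddle point, and eight of ten lie between 50% and 54%; here it is 52% on the mean: this step lies inside that span. These steps split at their median reaction energy, -14.0 kcal/mol: the more downhill half has its saddle points at a median of 51%, the other half at 52%: within a point of each other: in this class the two halves do not part; this step is of the less downhill half. The 116 classes computed alike, cut in three by their median reaction energies: in the most downhill third (-107.7 kcal/mol to -31.9 kcal/mol) the classes' saddle points lie at a median of 27%, in the middle third at 40%, in the third at the uphill end (-6.0 kcal/mol to +37.8 kcal/mol) at 51%; this step's class, at -14.0 kcal/mol, is of the middle third; for related steps textbooks know this direction, the more downhill the earlier the saddle point, as the Hammond postulate. On a next step of this step's class allow for 2 points to either side of the class's median: eight of ten or more of its steps lie within that.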